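The bonds to sort out in `[CH:4]#[N+:6][O-:8].Fc1ccc([C:2](c2ccccc2)=[S:7])cc1>>Fc1ccc([C@@:2]2(c3ccccc3)[O:8][N:6]=[CH:4][S:7]2)cc1`: C4-S7 forms and O8-C2 forms. No bond breaks as drawn. S7-C2 drops to a single bond, and C4-N6 goes from the triple bond on the left to a double bond on the right.

The step drawn here, read from left to right, is a 1,3-dipolar cycloaddition of a nitrile oxide to a thiocarbonyl group.

Left partner, `[CH:4]#[N+:6][O-:8]`: C4 carries the one hydrogen and is triply bonded to N6. N6 has the formal plus charge, O8 has the formal minus charge, and a single bond joins the two. Right partner, `Fc1ccc([C:2](=[S:7])c2ccccc2)cc1`: C2 carries a phenyl ring and a para-fluorophenyl ring and is double bonded to S7. The chain C4, N6, O8 has two ends, and S7-C2 has two ends, so C4 goes to S7 and O8 goes to C2. In `Fc1ccc([C@@:2]2(c3ccccc3)[O:8][N:6]=[CH:4][S:7]2)cc1` the new ring holds five atoms: C2, O8, N6, C4 and S7. N6 and C4 are joined by the double bond, C4 still holds its hydrogen, and C2 has four single bonds, to O8, to S7 and to its two aryl rings. Both formal charges are gone in the product as drawn.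

Conventions for these notes, written down once. The setting, unless another is named: electronic energy, B3LYP-D3(BJ)/def2-SVP, the gas phase, with a barrier measured from the complex of the two partners. Also, by bond order is meant the Wiberg bond order in the IAO basis.

Now the path, starting from the reactant end. The atoms to watch are C4 and S7 on one side, O8 and C2 on the other. At 2% of the stretch of the path in which the bonds change, the electronic energy at B3LYP-D3(BJ)/def2-SVP in the gas phase is 5.1 kcal/mol above the complex of the two partners, with C4-S7 at 2.72 Å (bond order 0.08), O8-C2 at 2.82 Å (0.04).

Where does the transition state lie? The transition state comes at 24% of the stretch of the path in which the bonds change. How high is that barrier? The calculation has an 8.8 kcal/mol barrier above the complex of the two partners, in electronic energy at B3LYP-D3(BJ)/def2-SVP in the gas phase. Beside it stands a 12.9 kcal/mol barrier above the complex of the two partners, in electronic energy at ωB97M-V/def2-TZVP//B3LYP-D3(BJ)/def2-SVP in the gas phase.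

Is this transition state early or late? Early or late is judged here by the bond orders: on average the two forming bonds have come 23% of their way at the transition state (early under 40%, late over 60%), which makes it early; the place on the way, in per cent of the stretch, is a second measure. Which of the two new bonds has come further there, C4-S7 or O8-C2? At the transition state, O8-C2 is less advanced than C4-S7. And do these two bonds change together or one after the other? Along the path C4-S7 changes before O8-C2. Each bond has its own marker on the stretch. C4-S7 has made half of its change by 33% of the stretch of the path in which the bonds change, and O8-C2 has made half of its change by 69% of that stretch. Along the path the bonds change in one stage.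

The pair to read once more is C4-S7 and O8-C2. At 99% of the stretch of the path in which the bonds change, the electronic energy at B3LYP-D3(BJ)/def2-SVP in the gas phase is 20.8 kcal/mol below the complex of the two partners, with C4-S7 at 1.77 Å (bond order 1.05), O8-C2 at 1.50 Å (0.86). From the point at 99% of that stretch the energy has 5.2 kcal/mol yet to fall to the minimum at the product end of the path. For the step as drawn, the calculation gives a -26.0 kcal/mol reaction energy between the minima at the two ends of the path, in electronic energy at B3LYP-D3(BJ)/def2-SVP in the gas phase. On the same geometries the more reliable ωB97M-V/def2-TZVP gives this step a reaction energy of -36.1 kcal/mol.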